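Let us start with the bonds. Take `[CH2:7]=[N+:3]=[N-:9]` and `CN(C)C(=O)[C:5](C)=[CH2:4]` and bring them to `CN(C)C(=O)[C@@:5]1(C)[CH2:7][N:3]=[N:9][CH2:4]1`. C7-C5 forms and N9-C4 forms. The drawn structures show you two further changes: C7-N3 drops to a single bond, and C5-C4 drops to a single bond. C7, N3 and N9 come from one molecule, C5 and C4 from the other, so a ring closes, and at the transition state the reacting atoms form a ring of five atoms. C5 carries the methyl group and the dimethylamide group; C4 is a methylene end.

Now you want the height of the saddle point. How high is it? Before you can hear a number you have to ask two things. From where is the climb counted? And with which method is the energy evaluated on these geometries? Here is the convention for what comes next: the level is ωB97M-V/def2-TZVP//B3LYP-D3(BJ)/def2-SVP in the gas phase and the energies are given in electronic energy, unless something else is named; a barrier is counted from the separated molecules.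

With that fixed, the calculation finds a 17.9 kcal/mol barrier in electronic energy above the separated molecules at ωB97M-V/def2-TZVP//B3LYP-D3(BJ)/def2-SVP in the gas phase.

What if the two molecules meet and settle into a complex before they react? Then the complex is a starting point of its own, and the same saddle point shows a 23.2 kcal/mol barrier in electronic energy above the complex of the two partners at ωB97M-V/def2-TZVP//B3LYP-D3(BJ)/def2-SVP in the gas phase. How wide is the distance between the two zeros at the level that gave the geometries? There, counted from the complex of the two partners the barrier in electronic energy at B3LYP-D3(BJ)/def2-SVP in the gas phase is 7.5 kcal/mol higher than counted from the separated molecules. The depth of the complex is no sharp number here: in a double-zeta basis close partners borrow each other's basis functions, and that lowers both the complex and the transition state by a few kcal/mol against the separated molecules.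

Next, the method. You keep every structure frozen and only exchange the energy evaluation. What does each one say? Side by side, keeping the structures of the saddle point and of the minima on both sides as B3LYP-D3(BJ)/def2-SVP gave them, the barrier in electronic energy above the separated molecules in the gas phase is 14.1 kcal/mol at B3LYP-D3(BJ)/def2-SVP, 20.2 kcal/mol at B3LYP/6-31G(d), 12.8 kcal/mol at B3LYP-D3(BJ)/6-31G(d), 16.8 kcal/mol at M06-2X/6-311+G(d,p) and 17.9 kcal/mol at ωB97M-V/def2-TZVP.

You can also read each of these against the geometry's own level. For the variant that omits the dispersion correction, in electronic energy in the gas phase, the change from B3LYP-D3(BJ)/def2-SVP to B3LYP/6-31G(d)//B3LYP-D3(BJ)/def2-SVP raises the barrier, counted from the separated molecules, by 6.1 kcal/mol. With the correction kept and only the basis exchanged, in electronic energy in the gas phase, the change from B3LYP-D3(BJ)/def2-SVP to B3LYP-D3(BJ)/6-31G(d)//B3LYP-D3(BJ)/def2-SVP lowers the barrier, counted from the separated molecules, by 1.3 kcal/mol. And for the remaining functional, in electronic energy in the gas phase, the change from B3LYP-D3(BJ)/def2-SVP to M06-2X/6-311+G(d,p)//B3LYP-D3(BJ)/def2-SVP raises the barrier, counted from the separated molecules, by 2.7 kcal/mol.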